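Student: In `C[CH:6]=O.C/[N:5]=[CH:3]/O>>C[NH:5][CH:3](O)[C:6](C)=O`, which bonds are made and broken, and how far does the barrier of this step depend on the kind of calculation?

Tutor: Start with the labels: C3-C6 forms, N5-H6 forms, C6-H6 breaks, and C3-N5 drops to a single bond. A carbon-carbon bond forms, a hydrogen-nitrogen bond forms, a carbon-hydrogen bond breaks and a carbon-nitrogen double bond becomes a single bond: this pattern the step shares with the other members of its class, steps that start from two molecules, all from a public data set, all recomputed alike. Membership goes by the changing bonds and by which of them share an atom, not by what else the molecules bear; the largest member has 10 non-hydrogen atoms.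

Now look at the two molecules. One is acetaldehyde, `C[CH:6]=O`. Its carbonyl carbon C6 bears a methyl group, the carbonyl oxygen and the aldehyde hydrogen H6. The other molecule, `C/[N:5]=[CH:3]/O`, has its double bond between C3 and N5. N5 carries a methyl group, and C3 carries a hydroxyl group and one hydrogen. Each end of that double bond receives one new partner: C3 takes C6, and N5 takes H6. At the saddle point the reacting atoms C3, N5, H6 and C6 form a ring of four atoms. In the product, `C[NH:5][CH:3](O)[C:6](C)=O`, N5 is an amine nitrogen bearing the former H6, and C3 is a saturated carbon bonded to C6. C6 has become a ketone carbon, bonded to C3 in place of H6.

The geometries come from B3LYP-D3(BJ)/def2-SVP; the barriers, electronic energies in the gas phase, count from the separated molecules. From M06-2X/def2-TZVP to ωB97M-V/def2-TZVP this step's barrier goes from 76.4 kcal/mol to 76.1 kcal/mol: by -0.3 kcal/mol. Its class, 76 steps computed alike, has a median of -0.9 kcal/mol for that change, with eight of ten from -1.6 kcal/mol to +0.5 kcal/mol: this step lies inside that span. A median move of -0.9 kcal/mol is less than the scatter around it: the allowance counts for more than the median; what carries over to a next step computed alike is the barrier at M06-2X/def2-TZVP plus the class's median, with an allowance of 1.4 kcal/mol, as an estimate of the barrier at ωB97M-V/def2-TZVP: eight of ten or more of the counted steps lay inside. If nothing is added, this step's barrier at M06-2X/def2-TZVP is 0.3 kcal/mol off the one at ωB97M-V/def2-TZVP; once the median is added the distance is 0.6 kcal/mol (the sum: 75.5 kcal/mol): within the allowance; on this step the median added makes the miss larger, not smaller. This step is one of the 76 steps counted.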